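`C[c:9]1o[n:4][c:1](O)[c:8]1C`

Notes on the drawing: C9 carries a methyl group, C8 carries a methyl group, C1 carries a hydroxyl group, and N4 has no substituent: `C[c:9]1o[n:4][c:1](O)[c:8]1C>>C[C:9]12O[N:4]1[C:1](O)=[C:8]2C`. The class of this step gathers steps that start from one molecule, drawn from two public data sets and recomputed alike, in each of which, as here, a carbon-nitrogen bond forms, an aromatic carbon-carbon bond becomes a double bond, an aromatic carbon-carbon bond becomes a single bond, an aromatic carbon-nitrogen bond becomes a single bond, an aromatic carbon-oxygen bond becomes a single bond and an aromatic nitrogen-oxygen bond becomes a single bond. For the class it counts which bonds change and which of them share an atom, nothing else in the molecule; no member has more than 10 non-hydrogen atoms. The reactant is one neutral molecule built on a five-membered ring that runs from C9 through the ring oxygen to N4, then through C1 and C8 back to C9. The ring oxygen is the one ring atom without a label. Drawn with alternating bonds, the ring has double bonds at C9-C8 and C1-N4 and a single bond at C1-C8. C9-N4 forms between two atoms that the ring oxygen links in the reactant. C9-C8 drops to a single bond. C1-N4 drops to a single bond. C1-C8 rises to a double bond. The product is bicyclic, with C9-N4 as the shared edge of a three-membered ring, closed by the oxygen, and a four-membered ring, closed by C1 and C8. C9 now bears four non-hydrogen neighbours: its methyl group, the oxygen, N4 and C8. N4 now bears three: C9, the oxygen and C1. The new double bond has the hydroxyl group at its C1 end and a methyl group at its C8 end.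
Barriers from the minimum at the reactant end of the path, in electronic energy, in the gas phase, on geometries optimised at B3LYP-D3(BJ)/def2-SVP. This step's barrier is 91.3 kcal/mol at M06-2X/def2-TZVP and 89.7 kcal/mol at ωB97M-V/def2-TZVP: it moves by -1.6 kcal/mol. Over 33 steps of the class, computed alike, that change has a median of -1.3 kcal/mol; its middle eight tenths run from -1.9 kcal/mol to -1.1 kcal/mol: this step lies inside that span. For a next step computed alike expect the barrier at ωB97M-V/def2-TZVP within 0.6 kcal/mol of its barrier at M06-2X/def2-TZVP plus the class's median: the sum lay that near in eight of ten or more of the steps counted. Left as it stands, this step's 91.3 kcal/mol at M06-2X/def2-TZVP lies 1.6 kcal/mol from its barrier at ωB97M-V/def2-TZVP; with the median added the sum reads 90.0 kcal/mol and misses by 0.3 kcal/mol: within the allowance. The 33 steps counted include this step.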